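In `Fc1ccccc1[C@H:9]1[CH2:7][CH:2]=[N:5]1` a phenyl ring bearing fluorine beside its point of attachment sits on C9, and C9 also carries one hydrogen. C9 is bonded to N5 and to C7, a methylene carbon with two hydrogens, while C2 carries a single hydrogen and a double bond to N5. The molecule holds a four-membered ring with one nitrogen in it. The drawn product is the open chain `Fc1ccccc1/[CH:9]=[N:5]/[CH:2]=[CH2:7]`, with the phenyl ring still on C9 and C7 now the methylene end of the chain.

As drawn, from left to right, this step is a four-electron ring opening of a 1-azetine.

Reading across the two drawings, C7-C9 breaks. C7-C2 rises to a double bond, N5-C9 rises to a double bond, and C2-N5 drops to a single bond. How long is C7-C9 at the transition state? How far have the other three bonds moved by then? And what does the passage cost?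

Take the breaking bond. The calculation locates a transition state with a single imaginary frequency of 649i cm-1. Along the path stand C7-C9 at 1.57 Å at the reactant end of the path, then C7-C9 at 2.10 Å at the transition state.

How far has that bond come in terms of bonding, and what of the other three? Bond orders are Wiberg bond orders in the IAO basis and charges are IAO charges, at B3LYP-D3(BJ)/def2-SVP. The breaking bond has a C7-C9 bond order of 0.57 at the transition state, and C7-C9 stands at 45% of its change in bond order. Around the ring the same structure has a C7-C2 bond order of 1.31, a C2-N5 bond order of 1.63 and an N5-C9 bond order of 1.25.

Does charge shift between the two carbons as they part? The path has C7 with a charge of -0.29 e at the reactant end of the path, then C7 with a charge of -0.35 e at the transition state. At the other end of the bond stand C9 with a charge of 0.01 e at the reactant end of the path, then C9 with a charge of 0.03 e at the transition state.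

Where between reactant and product does this structure lie, and does anything interrupt the way there? The transition state is central, and the path runs in one stage.

How high is the climb to this structure? Unless something else is named, an energy here is an electronic energy at ωB97M-V/def2-TZVP on geometries from B3LYP-D3(BJ)/def2-SVP in the gas phase, and a barrier is counted from the minimum at the reactant end of the path. For this step the calculation gives a barrier in electronic energy above the minimum at the reactant end of the path at ωB97M-V/def2-TZVP//B3LYP-D3(BJ)/def2-SVP in the gas phase that comes to 30.8 kcal/mol.

Where does the step end, once the open chain is reached? It closes with a -6.1 kcal/mol reaction energy in electronic energy between the minima at the two ends of the path at ωB97M-V/def2-TZVP//B3LYP-D3(BJ)/def2-SVP in the gas phase.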